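In `CN(C)C(=O)[CH:6]=[N+:4]=[N-:3].C/[CH:7]=[CH:9]/C=O>>CN(C)C(=O)[C@H:6]1[N:4]=[N:3][C@@H:7](C)[C@@H:9]1C=O`, what becomes of C6-C9, N3-C7, C6-N4 and C9-C7? As drawn, from left to right, this step is a 1,3-dipolar cycloaddition of a diazo compound to an alkene.

C6-C9 forms and N3-C7 forms: two new bonds, each absent on the left side. C6-N4 drops to a single bond, and C9-C7 drops to a single bond. No bond breaks outright.

What are the two molecules on the left? `CN(C)C(=O)[CH:6]=[N+:4]=[N-:3]` is the diazo compound, a chain of C6, N4 and N3, with a formal positive charge on N4 and a formal negative charge on N3. `C/[CH:7]=[CH:9]/C=O` is the alkene, with its double bond between C7 and C9, drawn trans.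

What stands on the right? `C[C@@H:7]1[N:3]=[N:4][C@H:6](C(=O)N(C)C)[C@H:9]1C=O` is one molecule, a ring of five atoms running C6, N4, N3, C7, C9 and back to C6. The formal charges on N4 and N3 are gone.

What sits at the reacting carbons? C6 carries the dimethylamide group and one hydrogen. C7 carries a methyl group and one hydrogen. C9 carries an aldehyde group and one hydrogen. In the ring, each of these three carbons is a stereocentre with its configuration drawn.

Both levels are run on one set of geometries, from B3LYP-D3(BJ)/def2-SVP; by reaction energy is meant the difference between the separate, relaxed molecules of the two sides; the comparison is of electronic energies in the gas phase. The reaction energy of this step is -20.0 kcal/mol at B3LYP/def2-SVP, -28.4 kcal/mol at B3LYP-D3(BJ)/def2-SVP: the reaction energy shifts by -8.4 kcal/mol. Within the class, over 719 counted steps, the median shift is -7.8 kcal/mol and eight of ten fall between -9.7 kcal/mol and -6.3 kcal/mol; among those counted, this step lies inside that span. Given a further step of the class, the class's rule gives its reaction energy at B3LYP-D3(BJ)/def2-SVP as the one at B3LYP/def2-SVP less 7.8 kcal/mol; the margin is 1.9 kcal/mol, as far as that span reaches from the median; what the margin covers is the shift's spread among the counted steps, not the error of either level. This step by the rule: -20.0 kcal/mol less 7.8 kcal/mol comes to -27.8 kcal/mol, where B3LYP-D3(BJ)/def2-SVP gives -28.4 kcal/mol; the difference, 0.6 kcal/mol, is inside the margin.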